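How much of the bond to bromine remains, and how much of the bond to nitrogen exists, at the transition state of this step?

The step as drawn is `N1(CC(=O)N2c3cc(Cc4c(cc(cc4)F)F)cnc3C(C2)(C)C)[C@H](C[N:5]([C@@H](C1)C)CCC[CH2:9][Br:3])CN1CCCC1=O>>C1(C)(C)CN(c2cc(cnc12)Cc1ccc(F)cc1F)C(=O)CN1C[C@H]([N+:5]2(CCC[CH2:9]2)C[C@@H]1CN1CCCC1=O)C.[Br-:3]`. The change drawn is a displacement of bromide by an amine of the same chain, which closes a ring.

Which bonds change? N5-C9 forms and C9-Br3 breaks.

Which groups sit at the reacting atoms? The reactant holds a six-membered ring with two nitrogens, and a chain of four carbons is attached to one of them. N5 is that nitrogen. Its neighbours in the ring are a methylene carbon and a carbon bearing a methyl group. C9 is the terminal methylene carbon of the chain and bears Br3. The product side shows a new five-membered ring. There N5 has four bonds to carbon and a formal positive charge, and Br3 is a bromide anion. No bond in the other side chains changes as drawn.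

What are the reference lengths of the two bonds? For the breaking bond the calculation finds C9-Br3 of length 1.96 Å at the reactant end, and for the forming bond an N5-C9 distance of 1.53 Å at the product end of the path.

And how long are both at the saddle point? The optimised saddle point has 2.06 Å for N5-C9 and 2.48 Å for C9-Br3 in the transition structure.

Bond orders come next: here, Wiberg bond orders are those of GFN2-xTB. What do the two bonds show at the saddle point? The structure carries an N5-C9 bond order of 0.31 at the saddle point and a C9-Br3 bond order of 0.56.

How high is that saddle point? For the energies, gas-phase free energy (298 K, 1 atm, low modes after Grimme) is meant, measured from the starting minimum, if nothing else is said. Both geometries and energies were produced by a neural network potential named OrbMol v2. The calculation arrives at a barrier that comes to 21.3 kcal/mol. The path was followed from a single starting conformer.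

Where does the step come out? Its balance is a reaction energy of -5.5 kcal/mol from one end of the path to the other, with the products still together as an ion pair. The potential mimics ωB97M-V/def2-TZVPD.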